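`C1CC([C@@H:8]([C:7]#[CH:5])[O:2][CH:9]=[CH2:4])C1`

A: Start with the bonds. C4-C5 forms, joining the methylene end of the vinyl ether to the alkyne terminus. O2-C8 breaks, which frees the carbon that bears the cyclobutyl group from the ether oxygen.

B: And the bonds in between?

A: Read them off `C1CC([C@@H:8]([C:7]#[CH:5])[O:2][CH:9]=[CH2:4])C1>>C1CC([CH:8]=[C:7]=[CH:5][CH2:4][CH:9]=[O:2])C1`. C9-O2 rises to a double bond and becomes the aldehyde carbonyl. C4-C9 drops to a single bond. C8-C7 rises to a double bond. C7-C5, drawn triple in `[CH:5]#[C:7][C@@H:8]([O:2][CH:9]=[CH2:4])C1CCC1`, is drawn double in `[O:2]=[CH:9][CH2:4][CH:5]=[C:7]=[CH:8]C1CCC1`. C8, C7 and C5 are then the allene.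

B: Count the reacting atoms for me.

A: O2, C9, C4, C5, C7, C8. At the saddle point they form a ring of six atoms. The cyclobutane ring hangs on C8 and takes no part.

B: Fine. The saddle point and both minima were optimised at one level, and everything else is a single point on those structures. Which level is it, and how are the energies counted?

A: The convention comes once: unless something else is named, an energy here is an electronic energy at B3LYP-D3(BJ)/def2-SVP in the gas phase, and a barrier is counted from the reactant at its lowest located minimum.

B: How high is the barrier there?

A: For this rearrangement the calculation finds a barrier of 26.4 kcal/mol in electronic energy above the reactant at its lowest located minimum at B3LYP-D3(BJ)/def2-SVP in the gas phase. The same level assigns the step a -22.9 kcal/mol reaction energy in electronic energy between the separate, relaxed molecules of the two sides at B3LYP-D3(BJ)/def2-SVP in the gas phase.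

B: Now take the dispersion term away and keep the structures. What remains?

A: The single points yield a barrier of 28.1 kcal/mol in electronic energy above the reactant at its lowest located minimum at B3LYP/def2-SVP//B3LYP-D3(BJ)/def2-SVP in the gas phase. Stated as a difference, at B3LYP-D3(BJ)/def2-SVP, in electronic energy, the D3(BJ) dispersion term lowers the barrier, counted from the reactant at its lowest located minimum, by 1.6 kcal/mol.

B: And the reaction energy without that term?

A: It comes out as a -24.8 kcal/mol reaction energy in electronic energy between the separate, relaxed molecules of the two sides at B3LYP/def2-SVP//B3LYP-D3(BJ)/def2-SVP in the gas phase.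

B: Then the third level, where both names change. What does it say about the saddle point?

A: Its single points put the step at a barrier of 32.6 kcal/mol in electronic energy above the reactant at its lowest located minimum at M06-2X/def2-TZVP//B3LYP-D3(BJ)/def2-SVP in the gas phase.

B: And for the allenyl aldehyde against the propargyl vinyl ether?

A: There the computed value is a -18.1 kcal/mol reaction energy in electronic energy between the separate, relaxed molecules of the two sides at M06-2X/def2-TZVP//B3LYP-D3(BJ)/def2-SVP in the gas phase.

B: How does that barrier stand against the one at the geometry's own level?

A: As a shift, going from B3LYP-D3(BJ)/def2-SVP to M06-2X/def2-TZVP//B3LYP-D3(BJ)/def2-SVP, in electronic energy in the gas phase, raises the barrier, counted from the reactant at its lowest located minimum, by 6.2 kcal/mol.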